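I start with the bonds, and I read them off the reaction as drawn: `C/[C:7]([N:3]=[N+:8]=[N-:9])=[N:6]\c1cccc(F)c1>>C[c:7]1[n:3][n:8][n:9][n:6]1-c1cccc(F)c1`. N6-N9 has to form. That is the one new bond. Nothing has to break outright. C7-N3 rises to a double bond. N6-C7 drops to a single bond, and so does N3-N8.

Now the atoms. C7 carries the methyl group. N6 carries the fluorinated aryl ring. N3 opens the azide chain, which runs on through N8 to N9. The end atom N9 reaches back to N6, so a ring closes. I count the ring of the drawn product: C7, N3, N8, N9, N6. Five atoms. As drawn, from left to right, this step is an azide-tetrazole ring closure.

Next I need the geometries. The saddle point and the minima on both sides were optimised at B3LYP-D3(BJ)/def2-SVP, in gas phase. Every other level is a single point on those geometries. So my questions are plain. What does going to each other level do to the barrier? How high is the barrier at each level? What reaction energy does each level give?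

I fix the convention before I touch an energy. Barriers are counted from the reactant at its lowest located minimum; unless something else is named they are given in electronic energy, in the gas phase, at B3LYP-D3(BJ)/def2-SVP.

I commit to an order: one functional after another, one basis set after another. I begin with the level that keeps the basis set of the geometry's own level. In electronic energy in the gas phase, the change from B3LYP-D3(BJ)/def2-SVP to B3LYP/def2-SVP//B3LYP-D3(BJ)/def2-SVP moves the barrier, counted from the reactant at its lowest located minimum, by 0.8 kcal/mol, which counts as about the same. Next comes a level with another basis set. In electronic energy in the gas phase, the change from B3LYP-D3(BJ)/def2-SVP to B3LYP-D3(BJ)/6-31G(d)//B3LYP-D3(BJ)/def2-SVP lowers the barrier, counted from the reactant at its lowest located minimum, by 2.1 kcal/mol. Now I change the functional and stay on that basis set. In electronic energy in the gas phase, the change from B3LYP-D3(BJ)/def2-SVP to M06-2X/6-31G(d)//B3LYP-D3(BJ)/def2-SVP raises the barrier, counted from the reactant at its lowest located minimum, by 1.3 kcal/mol. I keep this functional and take its other basis set. In electronic energy in the gas phase, the change from B3LYP-D3(BJ)/def2-SVP to M06-2X/6-311+G(d,p)//B3LYP-D3(BJ)/def2-SVP raises the barrier, counted from the reactant at its lowest located minimum, by 2.5 kcal/mol. One functional remains. In electronic energy in the gas phase, the change from B3LYP-D3(BJ)/def2-SVP to ωB97M-V/def2-TZVP//B3LYP-D3(BJ)/def2-SVP moves the barrier, counted from the reactant at its lowest located minimum, by 0.8 kcal/mol, which counts as about the same.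

Now the barriers themselves, in the same order, with the geometry's own level in front. The calculation gives a 14.4 kcal/mol barrier in electronic energy above the reactant at its lowest located minimum at B3LYP-D3(BJ)/def2-SVP in the gas phase. Next I write down a 15.2 kcal/mol barrier in electronic energy above the reactant at its lowest located minimum at B3LYP/def2-SVP//B3LYP-D3(BJ)/def2-SVP in the gas phase. With the other basis set I note a 12.4 kcal/mol barrier in electronic energy above the reactant at its lowest located minimum at B3LYP-D3(BJ)/6-31G(d)//B3LYP-D3(BJ)/def2-SVP in the gas phase. The second functional brings a 15.8 kcal/mol barrier in electronic energy above the reactant at its lowest located minimum at M06-2X/6-31G(d)//B3LYP-D3(BJ)/def2-SVP in the gas phase. Its other basis set brings a 17.0 kcal/mol barrier in electronic energy above the reactant at its lowest located minimum at M06-2X/6-311+G(d,p)//B3LYP-D3(BJ)/def2-SVP in the gas phase. The remaining level yields a 15.2 kcal/mol barrier in electronic energy above the reactant at its lowest located minimum at ωB97M-V/def2-TZVP//B3LYP-D3(BJ)/def2-SVP in the gas phase.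

I turn to the reaction energies, product against reactant, in that order again. The geometry's own level yields a -11.1 kcal/mol reaction energy in electronic energy between the separate, relaxed molecules of the two sides at B3LYP-D3(BJ)/def2-SVP in the gas phase. Next I write down a -10.2 kcal/mol reaction energy in electronic energy between the separate, relaxed molecules of the two sides at B3LYP/def2-SVP//B3LYP-D3(BJ)/def2-SVP in the gas phase. Then I note a -14.5 kcal/mol reaction energy in electronic energy between the separate, relaxed molecules of the two sides at B3LYP-D3(BJ)/6-31G(d)//B3LYP-D3(BJ)/def2-SVP in the gas phase. The second functional brings a -18.5 kcal/mol reaction energy in electronic energy between the separate, relaxed molecules of the two sides at M06-2X/6-31G(d)//B3LYP-D3(BJ)/def2-SVP in the gas phase. Its other basis set brings a -15.1 kcal/mol reaction energy in electronic energy between the separate, relaxed molecules of the two sides at M06-2X/6-311+G(d,p)//B3LYP-D3(BJ)/def2-SVP in the gas phase. The remaining level yields a -17.1 kcal/mol reaction energy in electronic energy between the separate, relaxed molecules of the two sides at ωB97M-V/def2-TZVP//B3LYP-D3(BJ)/def2-SVP in the gas phase.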